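`FC(F)(F)O/[CH:3]=[CH:9]/[O:2][CH2:4][CH:5]=[CH2:8]`

Two bonds have to change hands in this rearrangement: C3-C8 forms and O2-C4 breaks. The reactant `FC(F)(F)O/[CH:3]=[CH:9]/[O:2][CH2:4][CH:5]=[CH2:8]` is an allyl vinyl ether. O2 links the methylene carbon C4 of the allyl group to the vinyl carbon C9, and the other vinyl carbon, C3, bears the trifluoromethoxy group. In the product `FC(F)(F)O[C@H:3]([CH2:8][CH:5]=[CH2:4])[CH:9]=[O:2]` the terminal allyl carbon C8 is attached to C3, which has become a stereocentre still carrying the trifluoromethoxy group. The remaining four bonds of the reacting chain shift accordingly. C9-O2 rises to a double bond and gives the aldehyde, while C4-C5 rises to a double bond and becomes the new terminal alkene. C3-C9 drops to a single bond. C5-C8 drops to a single bond. At the saddle point the reacting atoms form a ring of six atoms, and the located structure has the boat shape.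

The saddle point and the minima on both sides were optimised at B3LYP-D3(BJ)/def2-SVP; every other level discussed below is a single point on those geometries. What remains open is how high the barrier of this one step stands, how much energy the step releases, and what each of the other levels makes of the barrier.

A convention is needed at this point: barriers are counted from the reactant at its lowest located minimum; unless something else is named they are given in electronic energy, in the gas phase, at B3LYP-D3(BJ)/def2-SVP. At the geometry's own level the step has a 30.3 kcal/mol barrier in electronic energy above the reactant at its lowest located minimum at B3LYP-D3(BJ)/def2-SVP in the gas phase. The accompanying value for the overall change is a -18.9 kcal/mol reaction energy in electronic energy between the separate, relaxed molecules of the two sides at B3LYP-D3(BJ)/def2-SVP in the gas phase.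

The closest relative by name leaves out the dispersion term, and the single points yield a 33.9 kcal/mol barrier in electronic energy above the reactant at its lowest located minimum at B3LYP/def2-SVP//B3LYP-D3(BJ)/def2-SVP in the gas phase. As for that term itself, at B3LYP-D3(BJ)/def2-SVP, in electronic energy, the D3(BJ) dispersion term lowers the barrier, counted from the reactant at its lowest located minimum, by 3.6 kcal/mol.

Next comes the other basis set with the dispersion term retained, where the calculation finds a 29.4 kcal/mol barrier in electronic energy above the reactant at its lowest located minimum at B3LYP-D3(BJ)/def2-TZVP//B3LYP-D3(BJ)/def2-SVP in the gas phase. Set against B3LYP-D3(BJ)/def2-SVP, B3LYP-D3(BJ)/def2-TZVP//B3LYP-D3(BJ)/def2-SVP moves the barrier, counted from the reactant at its lowest located minimum, by 0.9 kcal/mol, which counts as about the same, both in electronic energy in the gas phase.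

The two levels built on another name follow. For one of them, set against B3LYP-D3(BJ)/def2-SVP, ωB97X-D/6-311+G(d,p)//B3LYP-D3(BJ)/def2-SVP raises the barrier, counted from the reactant at its lowest located minimum, by 5.7 kcal/mol, both in electronic energy in the gas phase. For its partner, set against B3LYP-D3(BJ)/def2-SVP, ωB97X-D/def2-TZVP//B3LYP-D3(BJ)/def2-SVP raises the barrier, counted from the reactant at its lowest located minimum, by 6.9 kcal/mol, both in electronic energy in the gas phase.

The remaining level returns a 37.4 kcal/mol barrier in electronic energy above the reactant at its lowest located minimum at M06-2X/6-311+G(d,p)//B3LYP-D3(BJ)/def2-SVP in the gas phase. Set against B3LYP-D3(BJ)/def2-SVP, M06-2X/6-311+G(d,p)//B3LYP-D3(BJ)/def2-SVP raises the barrier, counted from the reactant at its lowest located minimum, by 7.1 kcal/mol, both in electronic energy in the gas phase.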